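Let us stand at the reactant end of the path and look at what we have on the board: `CC(C)[Se:1]C` and `CC(C)[C:2](=[O:6])[O:8][OH:9]`. One molecule holds Se1, with a methyl group and an isopropyl group as its two neighbours. The other carries an isopropyl group on C2, and C2 holds O6 by a double bond and O8 by a single bond. O8 is joined to O9, and O9 carries H9. Now we write the whole step out, with the same labels on both sides: `CC(C)[Se:1]C.CC(C)[C:2](=[O:6])[O:8][OH:9]>>CC(C)[Se@@:1](C)=[O:9].CC(C)[C:2]([OH:6])=[O:8]`. The step drawn here, read from left to right, is an oxidation of a selenide to the selenoxide by a peracid.

Let us read the two sides against each other. Se1-O9 forms. H9-O6 forms. O9-H9 breaks. O9-O8 breaks. O9 begins with O8 and H9 as its neighbours and stands on Se1 alone on the right-hand side. H9 passes from O9 to O6. O8-C2 rises to a double bond, and C2-O6 drops to a single bond. The isopropyl groups and the methyl group stay as drawn.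

Two conventions go on the board now. The level is B3LYP-D3(BJ)/def2-SVP in the gas phase, the energies are given in electronic energy and a barrier is counted from the complex of the two partners, unless something else is named. Bond orders are Wiberg bond orders in the IAO basis.

We begin our walk along the path at O9, the atom shared by Se1-O9 and O9-O8: in the calculation, once 25% of the stretch of the path in which the bonds change lies behind, the electronic energy at B3LYP-D3(BJ)/def2-SVP in the gas phase has come to 9.9 kcal/mol above the complex of the two partners; Se1-O9 measures 2.42 Å (bond order 0.31), H9-O6 measures 1.77 Å (0.10), O9-H9 measures 0.99 Å (0.76), O9-O8 measures 1.70 Å (0.64).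

Where does the transition state lie? The transition state lies at 28% of the stretch of the path in which the bonds change. The optimised saddle point carries a barrier that comes to 10.0 kcal/mol in electronic energy above the complex of the two partners at B3LYP-D3(BJ)/def2-SVP in the gas phase. Right beside it we put a barrier that comes to 17.3 kcal/mol in electronic energy above the complex of the two partners at ωB97M-V/def2-TZVP//B3LYP-D3(BJ)/def2-SVP in the gas phase.

And how far have the bonds come at this saddle point? The four forming and breaking bonds have made 20% of their change in bond order at the transition state, on average: by that measure (under 40% early, over 60% late) it is early; where it lies on the way, in per cent of the stretch, is another measure.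

Do the bonds change together or one after the other? Along the path O9-H9 lags behind O9-O8, and along the path Se1-O9 changes before H9-O6.

Now we take H9 on its own, with its two oxygens, O9 and O6. Along the path H9-O6 and O9-H9 change together. H9-O6 reaches half of its change at 90% of the stretch of the path in which the bonds change, and O9-H9 reaches half of its change at 93% of that stretch.

Again we keep our eyes on H9 and its two oxygens, and on Se1 and O8 as the two partners of O9: once 100% of the stretch of the path in which the bonds change lies behind, the electronic energy at B3LYP-D3(BJ)/def2-SVP in the gas phase has come to 15.0 kcal/mol below the complex of the two partners; Se1-O9 measures 1.75 Å (bond order 1.05), H9-O6 measures 1.11 Å (0.59), O9-H9 measures 1.44 Å (0.27), O9-O8 measures 2.41 Å (0.03).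

At 100% of that stretch the path is not yet at its end: the energy there lies 23.0 kcal/mol above the minimum at the product end of the path. The calculation gives the whole step a -38.0 kcal/mol reaction energy in electronic energy between the minima at the two ends of the path at B3LYP-D3(BJ)/def2-SVP in the gas phase.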